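`C[CH:1]1[C:2](=O)[NH:7]N[C:8]1=O`

Three connections decide this fragmentation: N7-C8 forms, while C1-C8 breaks and N7-C2 breaks. The starting material is `CC1C(=O)NNC1=O`, written with labels as `C[CH:1]1[C:2](=O)[NH:7]N[C:8]1=O`, a five-membered ring in which the methyl-bearing carbon C1 stands between two carbonyl carbons, C2 and C8, and each of these carries one of the two adjacent nitrogen atoms. N7 is the nitrogen attached to C2. The unlabelled nitrogen is attached to C8 and keeps that attachment throughout.

Reading the change forward from the drawing, the ring is cut at two places. C1 and C2 leave as one fragment with the methyl group and the carbonyl oxygen of C2, and C1-C2 rises to a double bond, which gives `C[CH:1]=[C:2]=O`. The remaining atoms, C8 with its oxygen and the two nitrogen atoms, close up through the new link from N7 into the three-membered ring of `O=[C:8]1N[NH:7]1`. At the saddle point the reacting atoms C1, C2, N7 and C8 form a ring of four atoms.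

The saddle point and the minima on both sides of it were optimised at B3LYP-D3(BJ)/def2-SVP in the gas phase. Every other level treated below is a single point on those same structures. Two questions are open for a case of this kind. How high is the barrier of a step that cuts a ring twice and closes a three-membered one? And by how much does that number move when the level is changed while the structures are kept? The discussion covers these levels and this one saddle point, and nothing beyond them.

As a convention for what follows, energies are given in electronic energy at B3LYP-D3(BJ)/def2-SVP in the gas phase, unless something else is named, and a barrier is counted from the minimum at the reactant end of the path.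

The shifts come first. The role of the dispersion correction can be isolated within the geometry's own level: at B3LYP-D3(BJ)/def2-SVP, in electronic energy, the D3(BJ) dispersion term moves the barrier, counted from the minimum at the reactant end of the path, by 0.3 kcal/mol, which counts as about the same. Next comes the change of both functional and basis set: in electronic energy in the gas phase, the change from B3LYP-D3(BJ)/def2-SVP to M06-2X/def2-TZVP//B3LYP-D3(BJ)/def2-SVP lowers the barrier, counted from the minimum at the reactant end of the path, by 4.3 kcal/mol. For the remaining level, in electronic energy in the gas phase, the change from B3LYP-D3(BJ)/def2-SVP to ωB97M-V/def2-TZVP//B3LYP-D3(BJ)/def2-SVP lowers the barrier, counted from the minimum at the reactant end of the path, by 2.6 kcal/mol.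

With the shifts stated, the barriers themselves can be set side by side in that order of levels: the barrier in electronic energy above the minimum at the reactant end of the path in the gas phase, always with the saddle point and the minima on both sides as optimised at B3LYP-D3(BJ)/def2-SVP, comes to 100.9 kcal/mol at B3LYP-D3(BJ)/def2-SVP, 100.6 kcal/mol at B3LYP/def2-SVP, 96.6 kcal/mol at M06-2X/def2-TZVP and 98.3 kcal/mol at ωB97M-V/def2-TZVP.

The reaction energies are a separate matter, taken over the same levels. For the geometry's own level the calculation finds a reaction energy of 74.3 kcal/mol in electronic energy between the minima at the two ends of the path at B3LYP-D3(BJ)/def2-SVP in the gas phase. Leaving out the dispersion term gives a reaction energy of 72.5 kcal/mol in electronic energy between the minima at the two ends of the path at B3LYP/def2-SVP//B3LYP-D3(BJ)/def2-SVP in the gas phase. The third level yields a reaction energy of 68.7 kcal/mol in electronic energy between the minima at the two ends of the path at M06-2X/def2-TZVP//B3LYP-D3(BJ)/def2-SVP in the gas phase. The series closes with a reaction energy of 70.8 kcal/mol in electronic energy between the minima at the two ends of the path at ωB97M-V/def2-TZVP//B3LYP-D3(BJ)/def2-SVP in the gas phase.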